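`COC(=O)c1ccccc1-[c:9]1[n:8][n:1][n:4](C)[n:5]1`

Let us begin with what hangs on the ring. We have a five-membered ring of one carbon and four nitrogens. C9 carries a benzene ring, and that benzene ring holds a methyl ester group on the position next to its link to C9. N4 carries a methyl group. N8 and N1 sit side by side between C9 and N4 on one arc of the ring, and N5 alone bridges C9 and N4 on the other.

Here is the step on the board: `COC(=O)c1ccccc1-[c:9]1[n:8][n:1][n:4](C)[n:5]1>>COC(=O)c1ccccc1[C:9]#[N+:5][N-:4]C.[N:8]#[N:1]`. As drawn, from left to right, this step is a loss of dinitrogen from a 2,5-disubstituted tetrazole to a nitrile imine.

Reading the drawing, we see two bonds break, C9-N8 and N4-N1, and the N8 and N1 pair leaves as dinitrogen with a triple bond. On the other side, C9 and N5 are drawn with a triple bond, and N4 carries the negative charge.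

What height do we write down for this? The forecaster reasoned that the ring must largely give up its stabilisation before the triple bond of the leaving dinitrogen forms. It expected that trade to set the height of the barrier. The aryl group on C9 should lower the transition state and the product somewhat through conjugation. The ortho ester group should give only small help. The methyl group on N4 would be a spectator. For the reaction energy the forecaster reasoned that the fragmentation would cost electronic energy despite the stability of dinitrogen. It judged the conjugated nitrile imine to be a high-energy species.

Now we fix our convention: barriers are counted from the reactant at its lowest located minimum; unless something else is named they are given in electronic energy, in the gas phase, at ωB97M-V/def2-TZVP//B3LYP-D3(BJ)/def2-SVP. Our first entry on the board is a 51.7 kcal/mol barrier in electronic energy above the reactant at its lowest located minimum at ωB97M-V/def2-TZVP//B3LYP-D3(BJ)/def2-SVP in the gas phase. On the height of this saddle point, the blind forecast of 39.0 kcal/mol for the barrier in electronic energy above the reactant at its lowest located minimum at ωB97M-V/def2-TZVP//B3LYP-D3(BJ)/def2-SVP in the gas phase was 12.7 kcal/mol too low.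

We keep the same saddle point and change the kind of energy. With the zero-point term included, we write a 48.1 kcal/mol barrier in electronic energy with zero-point energy above the reactant at its lowest located minimum at ωB97M-V/def2-TZVP//B3LYP-D3(BJ)/def2-SVP in the gas phase. The next line carries a 48.7 kcal/mol barrier in enthalpy above the reactant at its lowest located minimum at ωB97M-V/def2-TZVP//B3LYP-D3(BJ)/def2-SVP in the gas phase. Then comes a 47.0 kcal/mol barrier in free energy (harmonic, 1 atm) above the reactant at its lowest located minimum at ωB97M-V/def2-TZVP//B3LYP-D3(BJ)/def2-SVP in the gas phase. Going from electronic energy to free energy (harmonic, 1 atm) at B3LYP-D3(BJ)/def2-SVP in the gas phase lowers the barrier, counted from the reactant at its lowest located minimum, by 4.7 kcal/mol. Treating the low modes separately, we have a 47.3 kcal/mol barrier in free energy (low modes after Grimme, 1 atm) above the reactant at its lowest located minimum at ωB97M-V/def2-TZVP//B3LYP-D3(BJ)/def2-SVP in the gas phase.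

One more choice remains. A standard state fixes the reference concentration of a dissolved species, the amount per litre at which its free energy is counted. With that reference, the board shows a 47.0 kcal/mol barrier in free energy (harmonic, 1 M) above the reactant at its lowest located minimum at ωB97M-V/def2-TZVP//B3LYP-D3(BJ)/def2-SVP in the gas phase. Its companion entry is a 47.3 kcal/mol barrier in free energy (low modes after Grimme, 1 M) above the reactant at its lowest located minimum at ωB97M-V/def2-TZVP//B3LYP-D3(BJ)/def2-SVP in the gas phase.

Now we turn to where the step leads. We start with a reaction energy of 17.4 kcal/mol in electronic energy between the minima at the two ends of the path at B3LYP-D3(BJ)/def2-SVP in the gas phase. We then write a reaction energy of 22.3 kcal/mol in electronic energy between the minima at the two ends of the path at ωB97M-V/def2-TZVP//B3LYP-D3(BJ)/def2-SVP in the gas phase. The calculation also has a reaction energy of 24.7 kcal/mol in electronic energy between the separate, relaxed molecules of the two sides at ωB97M-V/def2-TZVP//B3LYP-D3(BJ)/def2-SVP in the gas phase. The blind forecast of 17.0 kcal/mol for the reaction energy in electronic energy between the separate, relaxed molecules of the two sides at ωB97M-V/def2-TZVP//B3LYP-D3(BJ)/def2-SVP in the gas phase was 7.7 kcal/mol too low.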